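Two cyano groups on one ring carbon, a plain methylene on the other and an aryl group on the nitrogen: that is what a synthetic chemist notices at the reacting atoms of `COCc1ccc([N:6]2[CH2:4][C:9]2(C#N)C#N)cc1>>COCc1ccc([N+:6](=[CH2:4])[C-:9](C#N)C#N)cc1`. The step drawn here, read from left to right, is a ring opening of an aziridine to an azomethine ylide. The starting molecule is a neutral aziridine, a three-membered ring of N6, C4 and C9. C4 is the methylene carbon and carries two hydrogens. C9 carries no hydrogen: its four bonds go to N6, to C4 and to the carbons of the two cyano groups. N6 has three bonds, to C4, to C9 and to a benzene ring, and it carries no hydrogen either. That benzene ring has a second substituent at the para position, opposite the nitrogen: a methoxymethyl group, in which an ether oxygen links a methyl group to a benzylic carbon. One bond breaks in this step: C4-C9, the ring bond between the methylene carbon and the carbon with the cyano groups. N6-C4 rises to a double bond. The bond from the nitrogen to the carbon with the cyano groups stays a single bond. In the product the three-membered ring has opened: N6 bears a formal positive charge and the double bond to C4, which keeps its two hydrogens, and C9 bears a formal negative charge and its two cyano groups. One molecule goes in and one comes out, with the same atoms, and the two formal charges leave it neutral overall. The methoxymethyl group and the benzene ring are drawn the same on both sides. Counted from the reactant at its lowest located minimum: electronic energies, gas phase, geometries from B3LYP-D3(BJ)/def2-SVP throughout. At B3LYP-D3(BJ)/def2-SVP this step's barrier is 24.3 kcal/mol, at B3LYP-D3(BJ)/def2-TZVP 24.9 kcal/mol: a move by +0.6 kcal/mol. Its class, 57 steps computed alike, has a median of +0.6 kcal/mol for that change, with eight of ten from 0.0 kcal/mol to +0.6 kcal/mol: this step lies at the upper edge of that span. What to allow for on a next step of this class computed alike: 0.6 kcal/mol around the barrier at B3LYP-D3(BJ)/def2-SVP with the class's median added, as in eight of ten or more of these steps. On this step itself 24.3 kcal/mol with the median added gives 24.9 kcal/mol, 0.0 kcal/mol from the 24.9 kcal/mol at B3LYP-D3(BJ)/def2-TZVP: within that allowance. On the same geometries the more reliable ωB97M-V/def2-TZVP gives this step a barrier of 32.3 kcal/mol.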